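Let us look at what is on the board before we reach for any energy. We have `C[C:9]#[N+:6][S-:2]`, a chain of three reacting atoms: C9 carries a methyl group, N6 stands in the middle, and S2 sits at the far end with its formal negative charge. The partner is `[CH2:1]=[C:5](SC)C(=O)OC`, and its double bond joins C5 to C1. C5 carries both an ester group and a methylthio group, while C1 is a plain methylene end. Each end of the chain can meet each end of the double bond, and that gives us a fork with two branches.

On the first branch, the substituted carbon at sulfur path, we write `C[C:9]#[N+:6][S-:2].COC(=O)[C:5](SC)=[CH2:1]>>COC(=O)[C@@:5]1(SC)[S:2][N:6]=[C:9](C)[CH2:1]1`. Here C9-C1 forms and S2-C5 forms, and the ring we draw is `COC(=O)[C@:5]1(SC)[CH2:1][C:9](C)=[N:6][S:2]1`, with S2 attached to the carbon that bears the two groups. On the second branch, the substituted carbon at carbon path, we write `C[C:9]#[N+:6][S-:2].COC(=O)[C:5](SC)=[CH2:1]>>COC(=O)[C@@:5]1(SC)[C:9](C)=[N:6][S:2][CH2:1]1`. Here C9-C5 forms and S2-C1 forms, and we draw `COC(=O)[C@:5]1(SC)[CH2:1][S:2][N:6]=[C:9]1C`, with C9 attached to that same carbon.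

What would one expect from the structures alone? The forecaster reasoned that the filled orbital of the dipole would be biggest at sulfur and that the empty orbital of the alkene would be biggest at C1. Taken alone, that should bond S2 to C1. The forecaster argued that C9 with its methyl group would form the tighter bond and that C9 would sit badly on C5 beside the ester group and the methylthio group. The forecaster reasoned that S2 would form a long bond and that it would put up with that position on C5. The forecaster thought that C9 could then reach the open methylene end at C1. The forecaster expected that the path forming S2-C5 and C9-C1 would have the lower barrier. The forecaster guessed a size for the gap between the two barriers as well.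

The level is ωB97M-V/def2-TZVP//B3LYP-D3(BJ)/def2-SVP in the gas phase and the energies are given in electronic energy, unless something else is named; a barrier is counted from the separated molecules. The blind forecast that the substituted carbon at sulfur path would have the lower barrier does not hold: the barrier in electronic energy above the separated molecules at ωB97M-V/def2-TZVP//B3LYP-D3(BJ)/def2-SVP in the gas phase on the substituted carbon at carbon path, 1.9 kcal/mol, is lower than that on the substituted carbon at sulfur path, 4.9 kcal/mol. On the size of the gap, the blind forecast of 2.5 kcal/mol for the gap by which the substituted carbon at sulfur path would lie below the other, both barriers taken in electronic energy above the separated molecules at ωB97M-V/def2-TZVP//B3LYP-D3(BJ)/def2-SVP in the gas phase, came out 5.5 kcal/mol too large.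

In the calculation, the substituted carbon at carbon path is favoured over the substituted carbon at sulfur path, of the paths computed, and the barrier in electronic energy above the separated molecules at ωB97M-V/def2-TZVP//B3LYP-D3(BJ)/def2-SVP in the gas phase of the substituted carbon at sulfur path lies 3.0 kcal/mol above that of the substituted carbon at carbon path. That verdict stands at ωB97M-V/def2-TZVP, and the levels tried do not all name the same path. At the level of the geometries, the barrier in electronic energy above the separated molecules at B3LYP-D3(BJ)/def2-SVP in the gas phase on the substituted carbon at carbon path, -1.9 kcal/mol, and that on the substituted carbon at sulfur path, -2.5 kcal/mol, are about the same.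

Now the far side of each path, the relaxed rings. The reaction energy in electronic energy between the separate, relaxed molecules of the two sides at ωB97M-V/def2-TZVP//B3LYP-D3(BJ)/def2-SVP in the gas phase on the substituted carbon at sulfur path, -50.7 kcal/mol, is lower than that on the substituted carbon at carbon path, -49.0 kcal/mol.

We go back to the transition states, and in both the ester carbonyl group is s-trans to the reacting double bond. The bond orders are of Wiberg's kind, in the IAO basis, at B3LYP-D3(BJ)/def2-SVP. The transition state is early in both paths. Take the new bonds path by path. C9-C1 stands at 30% of its change in bond order at the transition state of the substituted carbon at sulfur path, and S2-C5 stands at 16% of its change in bond order. C9-C5 stands at 25% of its change in bond order at the transition state of the substituted carbon at carbon path, and S2-C1 stands at 41% of its change in bond order.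

We can also ask how evenly the two new bonds move on each path. The synchronicity at the transition state of the substituted carbon at carbon path, 0.76, is larger than that at the transition state of the substituted carbon at sulfur path, 0.69. And the mean of the two shares? The mean share of their change in bond order that the two forming bonds have made at the transition state of the substituted carbon at sulfur path, 23%, is smaller than that at the transition state of the substituted carbon at carbon path, 33%. Does that mean share go along with the barrier in this pair?

In this pair the lower barrier in electronic energy above the separated molecules at ωB97M-V/def2-TZVP//B3LYP-D3(BJ)/def2-SVP in the gas phase goes with the larger mean share of their change in bond order that the two forming bonds have made at the transition state.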